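Notes for later: nitrile ylide meets alkyne. Start at the reactant end, where every bond is as drawn. The two molecules are `[CH:5]#[N+:7][CH2-:1]` and `Brc1ccc(C[C:8]#[CH:3])cc1`, and the whole step is `[CH:5]#[N+:7][CH2-:1].Brc1ccc(C[C:8]#[CH:3])cc1>>Brc1ccc(C[C:8]2=[CH:3][CH2:1][N:7]=[CH:5]2)cc1`. The step drawn here, read from left to right, is a 1,3-dipolar cycloaddition of a nitrile ylide to an alkyne.

Go through the ylide atom by atom. C5 carries a hydrogen and is joined by a triple bond to N7, which bears the formal positive charge. N7 is also bonded to C1, a methylene end with the formal negative charge. This gives a chain of three heavy atoms, C5, N7 and C1, with a carbon at each end. The alkyne has its triple bond at C8-C3. C3 is the terminal carbon and carries a hydrogen. C8 holds a methylene that links it to a benzene ring, with bromine para to that link.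

Now the right-hand side. Two bonds form: C5-C8 and C1-C3. Each end of the three-atom chain is joined to one end of the alkyne. The product `Brc1ccc(C[C:8]2=[CH:3][CH2:1][N:7]=[CH:5]2)cc1` has a five-membered ring. C8-C3 and C5-N7 are each drawn triple on the left and double on the right. C8 keeps its methylene link, so the bromophenyl side chain ends up on the new ring.

The drawing stops there. The energies and the timing have to come from the calculation, so two conventions for everything below. By bond order is meant the Wiberg bond order in the IAO basis. What follows is electronic energy at B3LYP-D3(BJ)/def2-SVP in the gas phase, with each barrier counted from the complex of the two partners, wherever nothing else is named.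

Where does the transition state lie? The transition state is reached at 26% of the stretch of the path in which the bonds change. The atoms to look at there are C5 and C8, then C1 and C3. In the calculation, once 26% of the stretch of the path in which the bonds change lies behind, the electronic energy at B3LYP-D3(BJ)/def2-SVP in the gas phase has come to 12.0 kcal/mol above the complex of the two partners; C5-C8 measures 2.44 Å (bond order 0.21), C1-C3 measures 2.46 Å (0.22).

How high is the barrier? The calculation gives a barrier of 12.0 kcal/mol in electronic energy above the complex of the two partners at B3LYP-D3(BJ)/def2-SVP in the gas phase. Beside it stands a barrier of 12.9 kcal/mol in electronic energy above the complex of the two partners at ωB97M-V/def2-TZVP//B3LYP-D3(BJ)/def2-SVP in the gas phase.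

How far have the two forming bonds come in bond order at the transition state? The two forming bonds have made 20% of their change in bond order at the transition state, on average: by that measure (under 40% early, over 60% late) it is early; where it lies on the way, in per cent of the stretch, is another measure.

Do C5-C8 and C1-C3 change together or one after the other? Along the path C1-C3 and C5-C8 change together. Bond by bond, C5-C8 has made half of its change by 51% of the stretch of the path in which the bonds change, and C1-C3 has made half of its change by 47% of that stretch.

Then C5-C8 and C1-C3 once more: once 96% of the stretch of the path in which the bonds change lies behind, the electronic energy at B3LYP-D3(BJ)/def2-SVP in the gas phase has come to 71.8 kcal/mol below the complex of the two partners; C5-C8 measures 1.61 Å (bond order 1.00), C1-C3 measures 1.67 Å (0.97).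

The point at 96% of that stretch is not the path's end: its energy stands 14.6 kcal/mol above the minimum at the product end of the path. The step has a reaction energy that comes to -86.4 kcal/mol in electronic energy between the minima at the two ends of the path at B3LYP-D3(BJ)/def2-SVP in the gas phase.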